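Look at the reaction on the board with me: `C[C:4]#[N+:3][CH2-:5].C[C:6]#[C:1]c1ccc([N+](=O)[O-])cc1>>C[C:4]1=[N:3][CH2:5][C:6](C)=[C:1]1c1ccc([N+](=O)[O-])cc1`. What strikes you first? The forecaster reasoned that the nitrile ylide on the left would be very electron rich.

As drawn, from left to right, this step is a 1,3-dipolar cycloaddition of a nitrile ylide to an alkyne. Partner A is `[CH2-:5][N+:3]#[C:4]C`, which bears N3, C4 and C5, and partner B is `C[C:6]#[C:1]c1ccc([N+](=O)[O-])cc1`, which bears C1 and C6. Now read the drawing with care. Nitrogen N3 stands between C4 and the methylene end C5. A methyl group stands on C4 and another on C6, and the para-nitrophenyl ring stands on C1. Two bonds form, C4-C1 and C5-C6. The triple bond C1-C6 appears as a double bond in the product, and so does the triple bond N3-C4. The product is drawn with a five-membered ring.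

What would you predict from this alone? In the forecaster's view the highest occupied orbital of partner A should concentrate on C5, the carbon with the formal negative charge. The forecaster reasoned that the nitro group would pull electron density out of the triple bond through the ring. It reasoned that the aryl-bearing C1 would best carry developing negative character and that the empty orbital of partner B would lean toward C6. C5 should then attack C6, and C4 and C1 should complete the ring more loosely. And the height of the barrier? The forecaster expected a small orbital gap and a low barrier. One would expect C5-C6 to be the shorter new bond at the saddle point and C4-C1 the longer. With both bonds still long and the triple bond barely bent, the transition state should sit early along the path.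

You have heard the reasoning, so now open the calculation. Where do the two new bonds stand at the saddle point? The optimised structure has C4-C1 measuring 2.56 Å at the transition state; the forecast of 2.60 Å for C4-C1 is 0.04 Å longer than the calculated value and counts as a hit. For the second new bond the calculation shows C5-C6 measuring 2.40 Å. The forecast of 2.25 Å for C5-C6 is 0.15 Å shorter than the calculated value and counts as a hit. Next come C4-C1 measuring 1.49 Å at the product end of the path and C5-C6 measuring 1.51 Å.

What motion carries the system across the saddle point? The structure has a single imaginary frequency of 307i cm-1. Of the stretching of the two forming bonds in the imaginary mode, C5-C6 makes up 80%.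

How far have the bonds come? You need one convention here: by bond order is meant the Wiberg bond order in the IAO basis, by charge the IAO charge, at B3LYP-D3(BJ)/def2-SVP. The bond order of C4-C1 at the transition state, 0.13, is smaller than that of C5-C6, 0.24. C4-C1 stands at 12% of its change in bond order at the transition state, and C5-C6 stands at 23% of its change in bond order. On average the two forming bonds stand at 18% of their change in bond order. The drawn triple bond appears here as C1-C6 with a bond order of 2.50. Along the path C5-C6 changes before C4-C1, and along the path the bonds change in one stage. The blind forecast that the transition state would be early holds: the saddle point is early.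

Now ask what the electrons are doing. How much charge has crossed between the partners? Partner A has given up 0.21 e of charge at the transition state, and partner B has taken up 0.21 e of charge at the transition state. Look at one atom of the dipole as well: the calculation has -0.04 e on C4 at the reactant end of the path and 0.10 e on C4 at the transition state. Which pair of frontier orbitals lies closer? The gap from the HOMO of partner B to the LUMO of partner A at B3LYP-D3(BJ)/def2-SVP, 6.8 eV, is larger than the gap from the HOMO of partner A to the LUMO of partner B at B3LYP-D3(BJ)/def2-SVP, 2.7 eV.

On to the energies, with one more convention: energies are given in electronic energy at B3LYP-D3(BJ)/def2-TZVP//B3LYP-D3(BJ)/def2-SVP in the gas phase, unless something else is named, and a barrier is counted from the complex of the two partners. What does the whole step give? The path ends with a reaction energy in electronic energy between the minima at the two ends of the path at B3LYP-D3(BJ)/def2-TZVP//B3LYP-D3(BJ)/def2-SVP in the gas phase that comes to -79.8 kcal/mol.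

What does it cost to bring each partner into its shape at the saddle point? The electronic distortion energy of partner B at B3LYP-D3(BJ)/def2-SVP in the gas phase, 6.7 kcal/mol, is smaller than that of partner A, 11.5 kcal/mol. Set beside these costs stands an electronic interaction energy of -14.2 kcal/mol between the two distorted partners at the transition state at B3LYP-D3(BJ)/def2-SVP in the gas phase.

Finally, how high is the climb from the complex? The barrier in electronic energy above the complex of the two partners in the gas phase, always with the saddle point and the minima on both sides as optimised at B3LYP-D3(BJ)/def2-SVP, comes to 10.0 kcal/mol at B3LYP-D3(BJ)/def2-SVP, 9.0 kcal/mol at B3LYP-D3(BJ)/6-31G(d), 10.4 kcal/mol at M06-2X/6-31G(d), 13.7 kcal/mol at ωB97X-D/def2-TZVP and 10.6 kcal/mol at B3LYP-D3(BJ)/def2-TZVP. The blind forecast of 9.0 kcal/mol for the barrier in electronic energy above the complex of the two partners at B3LYP-D3(BJ)/def2-TZVP//B3LYP-D3(BJ)/def2-SVP in the gas phase lies 1.6 kcal/mol under the calculated value and counts as a hit. On the same geometries the more reliable ωB97M-V/def2-TZVP gives this step a reaction energy of -90.3 kcal/mol.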